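`C[C:8]1(C)[O:3][CH:2]=[C:7]1C(=O)C(F)(F)F>>C[C:8](C)=[C:7](C(=O)C(F)(F)F)[CH:2]=[O:3]`

`CC(=O)OC[C:7]1=[CH:2][O:3][C:8]1(C)C>>CC(=O)OC[C:7]([CH:2]=[O:3])=[C:8](C)C`

The pair shown is made of two reactions of a single class: from left to right as drawn, a four-electron ring opening of a 2H-oxete each time.

The trifluoroacetyl member and the acetoxymethyl member share one reacting frame. On each left-hand side stands a four-membered ring of one oxygen and three carbons, with one carbon-carbon double bond in the ring. Within that ring, O3 links C2 to C8, C2 carries one hydrogen and a double bond to C7, and C8 carries two methyl groups. Each right-hand side has no ring: it is an aldehyde whose carbonyl carbon C2 stands on C7, and C7 is doubly bonded to C8. The same bonds change in both members. O3-C8 breaks, O3-C2 rises to a double bond, C7-C8 rises to a double bond, and C2-C7 drops to a single bond. The one group that is changed stands on C7, an atom whose bonds change, on the left-hand side and on the right-hand side. In the trifluoroacetyl member, C7 bears the carbonyl carbon of the trifluoroacetyl group, which ends in a trifluoromethyl group. In the acetoxymethyl member, C7 bears a methylene carbon, and this carbon carries the single-bonded oxygen of an acetate ester.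

Lower means more negative or less positive, and a lower member is named only where the two differ by more than 1.0 kcal/mol; only the kind of energy changes; level and medium stay B3LYP-D3(BJ)/def2-SVP and the gas phase; structures are not part of the comparison: reactants and products are those of B3LYP-D3(BJ)/def2-SVP, and so are the harmonic frequencies; a reaction energy is, for both members, the difference between the reactant and the product, each at its lowest located minimum, left-hand side subtracted from right-hand side; free energy is meant at 298.15 K, with each molecule as an ideal gas at 1 atm.

The reaction energies in electronic energy are -13.3 kcal/mol (the trifluoroacetyl member) and -21.5 kcal/mol (the acetoxymethyl member); the acetoxymethyl member's reaction energy is the lower of the two, by 8.2 kcal/mol.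

In free energy, -14.7 kcal/mol is computed as the reaction energy of the trifluoroacetyl member, -23.4 kcal/mol as that of the acetoxymethyl member; the difference comes to 8.7 kcal/mol, and the lower value belongs to the acetoxymethyl member.

Run the acetoxymethyl member's reaction forwards and the trifluoroacetyl member's backwards, on paper: the energy of that exchange is the acetoxymethyl member's reaction energy less the trifluoroacetyl member's.

As the kind of energy changes, the trifluoroacetyl member's reaction energy shifts by -1.4 kcal/mol, the acetoxymethyl member's by -1.9 kcal/mol: the difference goes from -8.2 kcal/mol to -8.7 kcal/mol, a change of 0.5 kcal/mol.

For 368 pairs from 264 reactions of the class, one reaction energy shifts by 1.4 kcal/mol and a pair's difference by 0.4 kcal/mol (median sizes); in eight pairs out of ten the difference changes by 0.7 kcal/mol at most; a lower member can be named in electronic energy in 303 pairs: in free energy the same member is lower in 290, the other in none, and the call is too close in 13; this pair was itself counted.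

If the pair is a new one of this class, take the difference in free energy to be its value in electronic energy: within 0.7 kcal/mol of that value eight times out of ten; the lower member stays the lower in 290 of 303 pairs that can be ranked; single reaction energies are shifted at least twice as much, 1.4 kcal/mol against 0.4 kcal/mol in the median; the accuracy of the harmonic treatment is not what these counts test.

This pair: a change of 0.5 kcal/mol in the difference, within the 0.7 kcal/mol that covers eight pairs in ten; the acetoxymethyl member stays the lower member, in electronic energy and in free energy.

How often such an estimate holds was counted on some computed cases of the class; for further cases it may hold less often.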